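Which bonds have to be made and broken in `CC(C)(C)O[C:8](=[CH2:4])[N-:7][N+:9]#[C:6]C>>CC(C)(C)O[C:8]1=[N:7][N:9]=[C:6](C)[CH2:4]1`, and what do I allow for on the barrier of a next step of this kind?

The step drawn here, read from left to right, is a 1,5-electrocyclisation of an N-vinyl nitrile imine. Take the bonds one at a time, reading them off the labels. One bond has to be made: C6-C4, which joins the carbon bearing the methyl group to the terminal methylene carbon. None has to be broken outright; the other changes are changes of order between atoms that stay bonded. C8-C4 drops to a single bond. N7-C8 rises to a double bond. C6-N9 drops from the triple bond drawn on the left to a double bond. N7-N9 is drawn single on both sides of the arrow.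

Now look at what carries those bonds. The reactant is an open chain of five heavy atoms in the order C4, C8, N7, N9, C6, with its substituents hanging from it. C4 is a terminal methylene, doubly bonded to C8. C8 carries the tert-butoxy group through its oxygen, and its other neighbour is N7. N7 bears the formal negative charge and N9 the formal positive charge, and these two atoms are bonded to each other. C6 is triply bonded to N9 and carries a methyl group. So C4 and C6, the two ends of the chain, are the atoms that have to meet.

The product, `C[C:6]1=[N:9][N:7]=[C:8](OC(C)(C)C)[CH2:4]1`, holds a five-membered ring closed by C6-C4, and both formal charges are gone. C4 is now the ring's methylene, flanked by the carbons bearing the methyl and tert-butoxy groups, each doubly bonded to a ring nitrogen. No atom is gained or lost; the two structures are isomers.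

The geometries come from B3LYP-D3(BJ)/def2-SVP; the barriers, electronic energies in the gas phase, count from the reactant at its lowest located minimum. 15.6 kcal/mol at M06-2X/def2-TZVP, 11.6 kcal/mol at ωB97M-V/def2-TZVP: this step's barrier moves by -4.0 kcal/mol between the two. For that change the class's median is -4.8 kcal/mol over 52 steps computed alike; eight of ten lie between -5.1 kcal/mol and -3.7 kcal/mol; this step lies inside that span. The barrier at M06-2X/def2-TZVP with the class's median added came within 1.1 kcal/mol of the barrier at ωB97M-V/def2-TZVP in eight of ten or more of these steps: allow for as much on a next step of the class. For this step too the sum came within the allowance: 10.8 kcal/mol, 0.8 kcal/mol from its barrier at ωB97M-V/def2-TZVP; without the median added the miss is 4.0 kcal/mol; this step is itself among the 52 steps counted.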